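Start with the groups around the reacting atoms in `CC(=O)OC[CH2:6][C:9](=O)[N:5]=[N+:4]=[N-:1]>>CC(=O)OC[CH2:6][N:5]=[C:9]=O.[N:4]#[N:1]`. C9 is a carbonyl carbon, and it carries the azide chain through N5 on one side and the methylene carbon C6 on the other. As drawn, from left to right, this step is a Curtius rearrangement.

What, then, is the reactant? You are looking at an acyl azide: N5 is joined to C9, N4 is drawn with a formal plus charge and N1 with a formal minus charge. Next to C6 stands a second methylene carbon, and that one bears the oxygen of an acetate ester.

What do you find on the other side of the arrow? Two molecules: an isocyanate and dinitrogen. In the isocyanate, the chain ends in N5, and C9 stands at the end of it, double-bonded to N5 and to its oxygen.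

Which bond is new? C6-N5 forms, as C6 passes from C9 to N5. Which bonds are gone? C6-C9 breaks, and N5-N4 breaks. C9-N5 rises to a double bond. N4-N1 rises to a triple bond, and that pair of atoms is the neutral dinitrogen, with neither formal charge on it.

Only the level of the energy changes: the geometries are those of B3LYP-D3(BJ)/def2-SVP; reaction energies are differences between the separate, relaxed molecules of the two sides; the energies are electronic, in the gas phase. For this step the calculation gives a reaction energy of -44.5 kcal/mol at B3LYP-D3(BJ)/def2-SVP and of -49.1 kcal/mol at B3LYP-D3(BJ)/def2-TZVP; the shift is -4.6 kcal/mol. Among the 224 steps counted for this class, the shift has a median of -4.8 kcal/mol, eight of ten from -5.4 kcal/mol to -4.5 kcal/mol; this step is among those counted and lies inside that span. Given a further step of the class, the class's rule gives its reaction energy at B3LYP-D3(BJ)/def2-TZVP as the one at B3LYP-D3(BJ)/def2-SVP less 4.8 kcal/mol, give or take 0.6 kcal/mol, that span's farthest reach from its median; the margin tells how well the one level can stand in for the other in this class, not how accurate either is. This step by the rule: -44.5 kcal/mol less 4.8 kcal/mol comes to -49.3 kcal/mol; the calculation at B3LYP-D3(BJ)/def2-TZVP has -49.1 kcal/mol; the difference, 0.2 kcal/mol, is inside the margin.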